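In the reaction `C[C:3](c1ccccc1)=[CH2:2].FC(F)(F)[C:7](=[O:4])[O:9][OH:8]>>C[C@:3]1(c2ccccc2)[CH2:2][O:8]1.FC(F)(F)[C:7]([OH:4])=[O:9]`, C3 carries a methyl group and a phenyl ring, while C2 is a methylene end, and a double bond joins the two. On the other partner, C7 carries a trifluoromethyl group, a doubly bonded O4 and a singly bonded O9. O9 is joined to O8, and O8 bears H8. The step drawn here, read from left to right, is an epoxidation of an alkene by a peracid (the Prilezhaev reaction).

Comparing the two sides of the drawing, three bonds form and two break. O8 ends up attached to both carbons of the former double bond: C2-O8 and C3-O8 form, and C2-C3 drops to a single bond. The product `C[C@:3]1(c2ccccc2)[CH2:2][O:8]1` holds a three-membered ring. O8 parts from its old neighbours as O8-O9 breaks and O8-H8 breaks. The former H8 now sits on O4, where H8-O4 forms. C7-O4 drops to a single bond and O9-C7 rises to a double bond, which leaves the acid `O=C(O)C(F)(F)F`.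

How high is the saddle point of this step above the separated molecules, and how far does that number differ from one level to another? The saddle point and the minima on both sides were optimised at B3LYP-D3(BJ)/def2-SVP; every other level is a single point on those geometries. The level is B3LYP-D3(BJ)/def2-SVP in the gas phase and the energies are given in electronic energy, unless something else is named; a barrier is counted from the separated molecules. The geometry's own level yields a barrier of 4.1 kcal/mol at B3LYP-D3(BJ)/def2-SVP in the gas phase, in electronic energy, above the separated molecules. Turning to the single points, the calculation has a barrier of 16.6 kcal/mol at M06-2X/6-31G(d)//B3LYP-D3(BJ)/def2-SVP in the gas phase, in electronic energy, above the separated molecules. Keeping that functional and changing the basis set gives a barrier of 18.4 kcal/mol at M06-2X/def2-TZVP//B3LYP-D3(BJ)/def2-SVP in the gas phase, in electronic energy, above the separated molecules. Another functional with that basis set gives a barrier of 15.0 kcal/mol at ωB97M-V/def2-TZVP//B3LYP-D3(BJ)/def2-SVP in the gas phase, in electronic energy, above the separated molecules. The last level of the series, with a further functional and a further basis set, gives a barrier of 11.1 kcal/mol at ωB97X-D/6-311+G(d,p)//B3LYP-D3(BJ)/def2-SVP in the gas phase, in electronic energy, above the separated molecules.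

What energy lies between the molecules on the left of the drawing and those on the right? For the step as a whole, the geometry's own level yields a -52.0 kcal/mol reaction energy at B3LYP-D3(BJ)/def2-SVP in the gas phase, in electronic energy, between the separate, relaxed molecules of the two sides. The first single point brings a -57.9 kcal/mol reaction energy at M06-2X/6-31G(d)//B3LYP-D3(BJ)/def2-SVP in the gas phase, in electronic energy, between the separate, relaxed molecules of the two sides. The second basis set with that functional brings a -57.1 kcal/mol reaction energy at M06-2X/def2-TZVP//B3LYP-D3(BJ)/def2-SVP in the gas phase, in electronic energy, between the separate, relaxed molecules of the two sides. The next functional returns a -54.0 kcal/mol reaction energy at ωB97M-V/def2-TZVP//B3LYP-D3(BJ)/def2-SVP in the gas phase, in electronic energy, between the separate, relaxed molecules of the two sides. The last level of the series returns a -56.7 kcal/mol reaction energy at ωB97X-D/6-311+G(d,p)//B3LYP-D3(BJ)/def2-SVP in the gas phase, in electronic energy, between the separate, relaxed molecules of the two sides.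

How far does each single point lie from the barrier at the level of the geometry? Taking the levels in the same sequence, with B3LYP-D3(BJ)/def2-SVP as the reference, M06-2X/6-31G(d)//B3LYP-D3(BJ)/def2-SVP gives a barrier, counted from the separated molecules, that is 12.5 kcal/mol higher, in electronic energy in the gas phase. For the same functional with the second basis set, with B3LYP-D3(BJ)/def2-SVP as the reference, M06-2X/def2-TZVP//B3LYP-D3(BJ)/def2-SVP gives a barrier, counted from the separated molecules, that is 14.3 kcal/mol higher, in electronic energy in the gas phase. For the next functional, with B3LYP-D3(BJ)/def2-SVP as the reference, ωB97M-V/def2-TZVP//B3LYP-D3(BJ)/def2-SVP gives a barrier, counted from the separated molecules, that is 10.9 kcal/mol higher, in electronic energy in the gas phase. And for the last level of the series, with B3LYP-D3(BJ)/def2-SVP as the reference, ωB97X-D/6-311+G(d,p)//B3LYP-D3(BJ)/def2-SVP gives a barrier, counted from the separated molecules, that is 7.0 kcal/mol higher, in electronic energy in the gas phase.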